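The diene `[CH2:9]=[CH:1][C:6](=[CH2:3])Br` carries a bromine atom on C6, one of its two inner carbons; C6 is joined to the methylene end C3 and to C1, and C1 in turn to the methylene end C9. The aldehyde `CC(C)[CH:5]=[O:2]` bears an isopropyl group on its carbonyl carbon C5, which is doubly bonded to O2. In the product `CC(C)[C@H:5]1[CH2:9][CH:1]=[C:6](Br)[CH2:3][O:2]1` a six-membered ring with one oxygen atom has closed. C9-C5 forms and C3-O2 forms; C9-C1 drops to a single bond, C6-C3 drops to a single bond, C5-O2 drops to a single bond, and C1-C6 rises to a double bond. The whole change reads `Br[C:6]([CH:1]=[CH2:9])=[CH2:3].CC(C)[CH:5]=[O:2]>>CC(C)[C@H:5]1[CH2:9][CH:1]=[C:6](Br)[CH2:3][O:2]1`, and the saddle point located is the exo one.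

The forecaster reasoned that the bromine on C6 takes electron density from the diene and should push the barrier up somewhat. It thought that the isopropyl group should make C5 a poorer acceptor. An uncatalysed addition to a carbonyl group in the gas phase was therefore expected to be slow. For the energy of reaction, the forecaster argued that two pi bonds are traded for two sigma bonds, but that the strength of the carbonyl pi bond should keep the gain below that of an all-carbon case.

A convention comes before any value: barriers are counted from the separated molecules; unless something else is named they are given in electronic energy, in the gas phase, at ωB97M-V/def2-TZVP//B3LYP-D3(BJ)/def2-SVP. For this saddle point the calculation finds a barrier in electronic energy above the separated molecules at ωB97M-V/def2-TZVP//B3LYP-D3(BJ)/def2-SVP in the gas phase that comes to 28.7 kcal/mol. The blind forecast of 28.0 kcal/mol for the barrier in electronic energy above the separated molecules at ωB97M-V/def2-TZVP//B3LYP-D3(BJ)/def2-SVP in the gas phase was 0.7 kcal/mol too low, which counts as a hit. Across the step as a whole there is a reaction energy in electronic energy between the separate, relaxed molecules of the two sides at ωB97M-V/def2-TZVP//B3LYP-D3(BJ)/def2-SVP in the gas phase that comes to -28.1 kcal/mol. On the energy of reaction, the blind forecast of -18.0 kcal/mol for the reaction energy in electronic energy between the separate, relaxed molecules of the two sides at ωB97M-V/def2-TZVP//B3LYP-D3(BJ)/def2-SVP in the gas phase was 10.1 kcal/mol too high.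

The same saddle point can also be quoted from another starting point. The two partners form a complex, and from it the optimised structures yield a barrier in electronic energy above the complex of the two partners at ωB97M-V/def2-TZVP//B3LYP-D3(BJ)/def2-SVP in the gas phase that comes to 30.7 kcal/mol. At the geometry's own level, counted from the complex of the two partners the barrier in electronic energy at B3LYP-D3(BJ)/def2-SVP in the gas phase is 3.1 kcal/mol higher than counted from the separated molecules. One caution: in a basis of this size each partner borrows the other's basis functions once the two are close, which lowers the complex and the transition state by a few kcal/mol against the separated molecules (basis-set superposition).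

Next, the geometries are kept and the level is varied: the barrier in electronic energy above the separated molecules in the gas phase, always with the saddle point and the minima on both sides as optimised at B3LYP-D3(BJ)/def2-SVP, comes to 23.5 kcal/mol at B3LYP-D3(BJ)/def2-SVP, 29.5 kcal/mol at B3LYP/6-31G(d), 26.9 kcal/mol at B3LYP-D3(BJ)/def2-TZVP, 28.7 kcal/mol at M06-2X/def2-TZVP and 28.7 kcal/mol at ωB97M-V/def2-TZVP. Expressed as shifts, set against B3LYP-D3(BJ)/def2-SVP, B3LYP/6-31G(d)//B3LYP-D3(BJ)/def2-SVP raises the barrier, counted from the separated molecules, by 6.0 kcal/mol, both in electronic energy in the gas phase. Likewise, set against B3LYP-D3(BJ)/def2-SVP, B3LYP-D3(BJ)/def2-TZVP//B3LYP-D3(BJ)/def2-SVP raises the barrier, counted from the separated molecules, by 3.4 kcal/mol, both in electronic energy in the gas phase, and set against B3LYP-D3(BJ)/def2-SVP, M06-2X/def2-TZVP//B3LYP-D3(BJ)/def2-SVP raises the barrier, counted from the separated molecules, by 5.2 kcal/mol, both in electronic energy in the gas phase.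

The medium remains. For acetonitrile, going from the gas phase to a conductor-like polarizable continuum model of acetonitrile at B3LYP-D3(BJ)/def2-SVP, in electronic energy, raises the barrier, counted from the separated molecules, by 1.1 kcal/mol, whereas going from the gas phase to the SMD (solvation model based on density) continuum model of acetonitrile at B3LYP-D3(BJ)/def2-SVP, in electronic energy, moves the barrier, counted from the separated molecules, by 0.4 kcal/mol, which counts as about the same. For toluene, going from the gas phase to a conductor-like polarizable continuum model of toluene at B3LYP-D3(BJ)/def2-SVP, in electronic energy, moves the barrier, counted from the separated molecules, by 0.6 kcal/mol, which counts as about the same, and going from the gas phase to the SMD (solvation model based on density) continuum model of toluene at B3LYP-D3(BJ)/def2-SVP, in electronic energy, moves the barrier, counted from the separated molecules, by 0.4 kcal/mol, which counts as about the same.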